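Let us read the board before anything else: the dienophile `O=[N+]([O-])/[CH:6]=[CH:3]/C(F)(F)F` has a nitro group on C6 and a trifluoromethyl group on C3, and both of these carbons are reacting atoms. The diene `F[C:7]([CH:4]=[CH2:9])=[CH2:1]` carries fluorine on C7, and in the other member the diene `C[C:7]([CH:4]=[CH2:9])=[CH2:1]` has a methyl group on that same carbon. We write out the fluoro member as `F[C:7]([CH:4]=[CH2:9])=[CH2:1].O=[N+]([O-])/[CH:6]=[CH:3]/C(F)(F)F>>O=[N+]([O-])[C@H:6]1[CH2:9][CH:4]=[C:7](F)[CH2:1][C@@H:3]1C(F)(F)F`. Two bonds form, C9-C6 and C1-C3. The varied group therefore stands on C7, an inner carbon of the diene. C7 forms no new bond to the dienophile, but it sits right next to C1, which does.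

What might we say from the drawings alone? The forecaster pictured charge flowing from the diene to the dienophile. The forecaster reasoned that the methyl group would push electron density into the diene. It reasoned that fluorine would donate through its lone pairs but drain the whole diene through its inductive pull. The forecaster concluded that the inductive loss should outweigh the donation. The forecaster expected the methyl member to have the lower barrier, and it guessed the size of the gap as well.

Here the level is ωB97M-V/def2-TZVP//B3LYP-D3(BJ)/def2-SVP in the gas phase, energies are told in electronic energy and a barrier is measured from the separated molecules, save where something else is named. Concerning the order of the two members, the blind forecast that the methyl member would have the lower barrier holds: the barrier in electronic energy above the separated molecules at ωB97M-V/def2-TZVP//B3LYP-D3(BJ)/def2-SVP in the gas phase for the fluoro member, 13.1 kcal/mol, is higher than that for the methyl member, 11.3 kcal/mol. For the size of the gap, the blind forecast of 2.0 kcal/mol for the gap by which the methyl member would lie below the other, both barriers taken in electronic energy above the separated molecules at ωB97M-V/def2-TZVP//B3LYP-D3(BJ)/def2-SVP in the gas phase, came out 0.2 kcal/mol too large, which counts as a hit. Stated as one difference, the barrier in electronic energy above the separated molecules at ωB97M-V/def2-TZVP//B3LYP-D3(BJ)/def2-SVP in the gas phase of the fluoro member lies 1.8 kcal/mol above that of the methyl member.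

Now we go to the transition states and set one member beside the other. In each, the reacting atoms form a ring of six atoms, and the arrangement is exo. Bond orders are Wiberg bond orders in the IAO basis, at B3LYP-D3(BJ)/def2-SVP. We start with C1-C3, the forming bond at the carbon beside C7, and hold it up against C9-C6 at the far end of the diene. Across these two gaps, C9-C6 at the transition state of the fluoro member, 2.48 Å, is longer than C1-C3, 2.13 Å, and C9-C6 at the transition state of the methyl member, 2.46 Å, is longer than C1-C3, 2.13 Å. In terms of progress, C1-C3 is further along than C9-C6 at the transition state of the fluoro member, and C1-C3 is further along than C9-C6 at the transition state of the methyl member. Side by side, the two members are about the same in the C9-C6 distance, the C1-C3 distance, the share of its change in bond order that C9-C6 has made and the share of its change in bond order that C1-C3 has made, all at the transition state. The transition state is early in both members.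

Where does the step end? It ends at the ring `O=[N+]([O-])[C@H]1CC=C(F)C[C@@H]1C(F)(F)F` and its methyl counterpart `CC1=CC[C@H]([N+](=O)[O-])[C@@H](C(F)(F)F)C1`. For these two products, the reaction energy in electronic energy between the separate, relaxed molecules of the two sides at ωB97M-V/def2-TZVP//B3LYP-D3(BJ)/def2-SVP in the gas phase for the fluoro member, -53.7 kcal/mol, is higher than that for the methyl member, -55.6 kcal/mol. To close, we put the two barriers side by side again, and the barrier in electronic energy above the separated molecules at B3LYP-D3(BJ)/def2-SVP in the gas phase for the methyl member, 3.0 kcal/mol, is lower than that for the fluoro member, 5.1 kcal/mol.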